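In `C1O[C-:4]1[NH+:5]=[CH2:9].C[CH3:6]>>C[CH2:6][CH2:9][NH:5][CH:4]1CO1`, C6-H6 breaks, C4-H6 forms, C9-C6 forms and C9-N5 drops to a single bond. Sorted by what happens to the bonds, this step stands with steps that start from two molecules, from a public data set, recomputed alike, in which likewise a carbon-carbon bond forms, a carbon-hydrogen bond forms, a carbon-hydrogen bond breaks and a carbon-nitrogen double bond becomes a single bond. The sorting looks at the changing bonds and at which of them share an atom, at nothing beyond in the molecules; the members hold up to 9 non-hydrogen atoms. One molecule, `C1O[C-:4]1[NH+:5]=[CH2:9]`, is built on a three-membered ring of C4, a methylene carbon and an oxygen. C4 carries a formal negative charge and no hydrogen, and outside the ring it is bonded to N5. N5 carries a formal positive charge and one hydrogen, and it holds C9, a methylene end, by a double bond. The other molecule, `C[CH3:6]`, is ethane: C6 is one of its two methyl carbons and H6 is one of the three hydrogens on C6. The hydrogen H6 has to travel from C6 to C4. The product, `C[CH2:6][CH2:9][NH:5][CH:4]1CO1`, carries no formal charge. New in it is a propyl group on N5, whose inner carbon C9 now bears C6, and C4 now bears the former H6. The geometries come from B3LYP-D3(BJ)/def2-SVP; the barriers, electronic energies in the gas phase, count from the separated molecules. From M06-2X/def2-TZVP to ωB97M-V/def2-TZVP this step's barrier goes from 27.5 kcal/mol to 26.7 kcal/mol: by -0.8 kcal/mol. Among the 54 steps of its class computed alike the median move is -1.4 kcal/mol; between -2.1 kcal/mol and -0.5 kcal/mol lie eight of ten: this step lies inside that span. Take the barrier at M06-2X/def2-TZVP of a next step computed alike and add the median of its class; the barrier at ωB97M-V/def2-TZVP should lie within 0.9 kcal/mol of that: of the steps counted, eight of ten or more bear that out. This step's own barriers, 27.5 kcal/mol at M06-2X/def2-TZVP and 26.7 kcal/mol at ωB97M-V/def2-TZVP, differ by 0.8 kcal/mol; once the median is added the distance is 0.6 kcal/mol (the sum: 26.1 kcal/mol): within the allowance. This step is itself among the 54 steps counted.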